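Cyclopentyl member: `C1CCC([C:3]([CH:5]=[C:7]=[O:6])=[O:4])C1.C[C:2](C(F)(F)F)=[O:1]>>C[C@:2]1(C(F)(F)F)[O:4][C:3](C2CCCC2)=[CH:5][C:7](=[O:6])[O:1]1`

4-chlorophenyl member: `Clc1ccc([C:3]([CH:5]=[C:7]=[O:6])=[O:4])cc1.C[C:2](C(F)(F)F)=[O:1]>>C[C@@:2]1(C(F)(F)F)[O:4][C:3](c2ccc(Cl)cc2)=[CH:5][C:7](=[O:6])[O:1]1`

Taken from left to right as drawn, each of the two reactions is a [4+2] cycloaddition of an alpha-oxoketene with a carbonyl compound to a 1,3-dioxin-4-one.

Same in both: the ketone `C[C:2](=[O:1])C(F)(F)F` stands on the left-hand side, its carbonyl carbon C2 carrying a methyl and a trifluoromethyl group, its carbonyl oxygen labelled O1. Its partner on that side has the chain O4, C3, C5, C7, O6: C3 is a ketone carbon double-bonded to O4, C5 carries one hydrogen, and C7 is the ketene carbon, double-bonded to C5 and to O6. The right-hand side of each member is one molecule, with a six-membered ring of C2, O4, C3, C5, C7 and O1.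

New on the right: O4-C2 forms and C7-O1 forms, and these two bonds close the ring. Nothing is cut apart, but O4-C3 drops to a single bond, C5-C7 drops to a single bond, C2-O1 drops to a single bond, and C3-C5 rises to a double bond.

The one change from member to member is the group on C3: a cyclopentyl ring in the cyclopentyl member, a 4-chlorophenyl ring in the 4-chlorophenyl member. On the left-hand side this group sits directly on C3, an atom whose bonds change, joined through one ring carbon. On the right-hand side it sits on that same atom, now part of the new ring. The chlorine stands on the phenyl carbon across the ring from the one joined to C3, further off.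

The same structures, those optimised at B3LYP-D3(BJ)/def2-SVP, are used at both levels; a reaction energy is, for both members, the difference between the separate, relaxed molecules of the two sides, left-hand side subtracted from right-hand side; lower means further towards the negative; at 1.0 kcal/mol or less apart, two reaction energies are too close to call; gas phase and electronic energy are common to the four reaction energies.

At B3LYP-D3(BJ)/def2-SVP the reaction energy of the cyclopentyl member is -33.9 kcal/mol and that of the 4-chlorophenyl member -33.3 kcal/mol: too close to call, the difference being 0.6 kcal/mol.

Taken at ωB97M-V/def2-TZVP, the reaction energy is -31.6 kcal/mol in the cyclopentyl member's case and -30.4 kcal/mol in the 4-chlorophenyl member's; the cyclopentyl member's reaction energy is the lower of the two, by 1.2 kcal/mol.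

Run the 4-chlorophenyl member's reaction forwards and the cyclopentyl member's backwards, on paper: the energy of that exchange is the 4-chlorophenyl member's reaction energy less the cyclopentyl member's.

Between B3LYP-D3(BJ)/def2-SVP and ωB97M-V/def2-TZVP the shifts in reaction energy are +2.3 kcal/mol for the cyclopentyl member, +2.9 kcal/mol for the 4-chlorophenyl member; the difference was +0.6 kcal/mol and becomes +1.2 kcal/mol: a change of 0.6 kcal/mol.

Within the class (824 counted pairs from 468 reactions), by size, reaction energies shift by 1.3 kcal/mol in the median and differences change by 0.6 kcal/mol; eight in ten differences change by no more than 1.4 kcal/mol; 551 pairs can be ranked at B3LYP-D3(BJ)/def2-SVP, and at ωB97M-V/def2-TZVP the ranking is unchanged in 472, reversed in 1 and lost, as too close, in 78; the pairs counted for the class include this pair.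

For a pair of the class that was not counted, the difference at ωB97M-V/def2-TZVP can be put equal to the one at B3LYP-D3(BJ)/def2-SVP, a rule that is off by 1.4 kcal/mol or less eight times out of ten; of the 551 ranked pairs the ranking survives in 472; for a single reaction energy the median shift is 1.3 kcal/mol: at least twice a difference's 0.6 kcal/mol; the 1.4 kcal/mol reflects how the differences scatter, not how accurate either level is.

The rule, applied to this pair, misses by 0.6 kcal/mol, within the 1.4 kcal/mol allowed; at B3LYP-D3(BJ)/def2-SVP no lower member can be named, while at ωB97M-V/def2-TZVP the cyclopentyl member lies lower.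

How often such an estimate holds was counted on some computed cases of the class; for further cases it may hold less often.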